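Notes for later, read off the drawing `C1CC([N+:1]([CH-:9][CH:8]=[CH2:7])=[CH2:5])C1>>C1CC([N:1]2[CH:9]=[CH:8][CH2:7][CH2:5]2)C1`: N1 carries a cyclobutyl group, the methylene end C5 through a double bond, and C9, which has one hydrogen and a vinyl group made of C8 and C7. The reactant is neutral overall, with a formal plus on N1 and a formal minus on C9. Its chain C5, N1, C9, C8, C7 is open, and both ends of that chain, C5 and C7, are methylene carbons with two hydrogens each. What happens: those two ends join, and C5-C7 forms as the one new bond. N1-C5 drops to a single bond, C8-C7 drops to a single bond, and C9-C8 rises to a double bond. The product has a new ring of five atoms and carries no formal charges. In that ring, C5 and C7 are saturated methylene carbons, and C9 and C8 are the alkene carbons, each still with one hydrogen.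

This reaction's class has a card (a summary in numbers, counted over reactions of one class), which rests on 35 reactions of our own computing; each is, as drawn, a 1,5-electrocyclisation of a C-vinyl azomethine ylide; they all start from an azomethine ylide with a CH2 end, a vinyl group as the only group on its other carbon and a carbon group other than methyl on nitrogen. The level is ωB97M-V/def2-TZVP//B3LYP-D3(BJ)/def2-SVP in the gas phase, the energies are electronic, and a barrier counts from the minimum at the reactant end of the path. The card's median barrier is 8.1 kcal/mol, and eight of ten of its barriers lie between 7.6 kcal/mol and 9.4 kcal/mol. With each member left out in turn, the median of the others misses its barrier by 0.8 kcal/mol on the mean and comes within two kcal/mol for 89% of them. Left out in its turn, this reaction is given 8.1 kcal/mol. The barrier that the calculation finds for this reaction is 9.2 kcal/mol. This barrier lies inside the span in which eight of ten of the card's barriers lie. 1.1 kcal/mol too low: so the estimate came out, a miss larger than the card's mean error of 0.8 kcal/mol. At the saddle point, C5-C7: between 2.46 Å and 2.52 Å in eight of ten of the card's reactions, 2.49 Å by the card's estimate, 2.46 Å in the calculation.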